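`[CH:5]#[N+:3][NH-:8].Fc1c(F)c(F)c([C:9]#[CH:6])c(F)c1F>>Fc1c(F)c(F)c(-[c:9]2[nH:8][n:3][cH:5][cH:6]2)c(F)c1F`

`[CH:5]#[N+:3][NH-:8].COC(=O)c1ccc([C:9]#[CH:6])cc1>>COC(=O)c1ccc(-[c:9]2[nH:8][n:3][cH:5][cH:6]2)cc1`

Read from left to right, both reactions drawn here are of one class: each is a 1,3-dipolar cycloaddition of a nitrile imine to an alkyne.

The single change between the two structures is the aryl group on C9: the pentafluorophenyl member carries a benzene ring with fluorine on all five open positions, and the 4-(methoxycarbonyl)phenyl member carries a benzene ring with a methyl ester para to the alkyne. The rest of each drawing is shared.

The nitrile imine is the same bare molecule in both reactions. C5 carries one hydrogen and is triple-bonded to N3, which bears the formal plus charge; N3 is joined to N8, which carries one hydrogen and the formal minus charge. The partner is a terminal alkyne with C6-C9 as its triple bond: C6 carries a hydrogen and C9 carries the aryl group.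

Two bonds form, C5-C6 and N8-C9, joining the ends of the nitrile imine to the ends of the alkyne. Nothing breaks in the drawing: atoms that start out bonded stay bonded. C5-N3 and C6-C9, both drawn triple at the start, end up as ring bonds.

The changed group sits directly on C9, an atom that gains a bond. In the pentafluorophenyl member the fluorines stand on that aryl ring, and in the 4-(methoxycarbonyl)phenyl member the ester stands at the opposite end of it.

Each product is a pyrazole: a ring of the five atoms C9, N8, N3, C5 and C6, with hydrogen kept on N8, C5 and C6, and the aryl group on C9, next to N8.

The energies in both media rest on the geometries optimised in the gas phase; either member's barrier starts from the separated molecules; the numbers compared are electronic energies at B3LYP-D3(BJ)/def2-SVP; two barriers that lie 1.0 kcal/mol or less apart count as too close to call.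

For the pentafluorophenyl member the barrier in the gas phase is 3.7 kcal/mol, for the 4-(methoxycarbonyl)phenyl member it is 5.0 kcal/mol; the pentafluorophenyl member's is the lower by 1.3 kcal/mol.

In a conductor-like polarizable continuum model of toluene the calculation gives 4.9 kcal/mol for the pentafluorophenyl member and 6.2 kcal/mol for the 4-(methoxycarbonyl)phenyl member; the pentafluorophenyl member's is the lower by 1.3 kcal/mol.

Between the gas phase and the conductor-like model of toluene the two barriers move by +1.2 kcal/mol (the pentafluorophenyl member) and +1.2 kcal/mol (the 4-(methoxycarbonyl)phenyl member): taken as the 4-(methoxycarbonyl)phenyl member's barrier less the pentafluorophenyl member's, the gap is +1.3 kcal/mol before the change and after, the same to the tenth.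

With 59 pairs of 82 reactions of this class counted, a gap moves by 0.3 kcal/mol in the median where a barrier moves by 1.0 kcal/mol (sizes alone), and by 0.5 kcal/mol or less in eight pairs of ten; 28 of the pairs have a gap that is called in the gas phase: in the conductor-like model of toluene the order is kept in 25 of these, turned round in none and too close to call in 3; this pair is among those counted.

For a further pair of this class, the gap in the gas phase stands for the gap in the conductor-like model of toluene, give or take 0.5 kcal/mol in eight cases of ten; a single barrier is another matter: its median move, 1.0 kcal/mol, is at least twice the gap's, 0.3 kcal/mol; what is counted is what the change of medium does to a pair's gap, not the error of the continuum model.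

With 0.0 kcal/mol, the move of this pair's gap lies within the allowance of 0.5 kcal/mol; the order of the two holds, with the pentafluorophenyl member the lower in the gas phase as in the conductor-like model of toluene.

How often such an estimate holds was counted on some computed cases of the class; for further cases it may hold less often.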